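What happens between the atoms of this nitrile sulfide and this alkyne, and how high is the barrier of the step?

Begin with the groups on the reacting atoms, as the reaction is drawn: `FC(F)(F)[C:8]#[N+:3][S-:9].COC(=O)[C:1]#[C:2]C(F)(F)F>>COC(=O)[c:1]1[c:8](C(F)(F)F)[n:3][s:9][c:2]1C(F)(F)F`. The step drawn here, read from left to right, is a 1,3-dipolar cycloaddition of a nitrile sulfide to an alkyne.

Take the molecules one at a time. The one on the left is a chain of three reacting atoms: C8, N3 and S9. C8 carries a trifluoromethyl group and is joined to N3 by a triple bond. N3 carries the formal positive charge and has no substituent of its own: its two neighbours are C8 and S9. S9 stands at the open end of the chain, carries the formal negative charge, and has N3 as its one neighbour.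

The second molecule is the alkyne, with C1 joined to C2 by a triple bond. Its two ends differ. C1 carries a methyl ester group, attached through the carbonyl carbon, and C2 carries a trifluoromethyl group.

Now pair up the ends. The carbon end of the chain, C8, meets C1, and the new bond C8-C1 forms. The sulfur end, S9, meets C2, and the new bond S9-C2 forms. Two bonds form in this step, and the drawing shows none breaking. C8-N3 and C1-C2 both stay in place as bonds: each is drawn triple on the left and as a ring bond on the right.

The product has a five-membered ring of three carbons, one nitrogen and one sulfur. C1 now stands between C8 and C2 and still bears the ester group, C8 and C2 each still bear a trifluoromethyl group, and N3 and S9 carry no formal charge.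

Counted from the complex of the two partners: electronic energies, gas phase, geometries from B3LYP-D3(BJ)/def2-SVP throughout. At B3LYP-D3(BJ)/def2-SVP the saddle point lies 0.3 kcal/mol below the separated molecules and above the complex to which they first bind, 7.8 kcal/mol below them: the barriers here count from that complex. One caution: in a basis of this size each partner borrows the other's basis functions once the two are close, which lowers the complex and the transition state by a few kcal/mol against the separated molecules (basis-set superposition). From B3LYP-D3(BJ)/def2-SVP to ωB97M-V/def2-TZVP this step's barrier goes from 7.5 kcal/mol to 7.9 kcal/mol: by +0.4 kcal/mol. The class's own record, 363 steps computed alike: a median move of +2.1 kcal/mol, eight of ten from +0.8 kcal/mol to +3.1 kcal/mol: this step lies under the lower end of that span. For a next step of this class computed alike: add the class's median to the barrier at B3LYP-D3(BJ)/def2-SVP and allow for 1.3 kcal/mol: in eight of ten or more of these steps the sum lay that near the barrier at ωB97M-V/def2-TZVP. For this step the sum did not come within the allowance: 9.6 kcal/mol, 1.7 kcal/mol from its barrier at ωB97M-V/def2-TZVP; without the median added the miss is 0.4 kcal/mol; this step is itself among the 363 steps counted.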